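Let us start with what stands on the board. One reactant is `CC(=O)/[CH:1]=[N+:9](/C)[O-:4]`. Its C1 bears a hydrogen and an acetyl group and is drawn with a double bond to N9. N9 carries a methyl group and a formal positive charge, and O4 next to it carries the formal negative charge. The other reactant is `C1[CH:3]=[CH:5]1`, a ring of three carbon atoms. C3 and C5 share its double bond, and a methylene group joins them on the other side.

Now the product, `CC(=O)[C@H:1]1[N:9](C)[O:4][C@@H:5]2C[C@H:3]12`. We read off that C1-C3 forms and O4-C5 forms. C1-N9 drops to a single bond, and C3-C5 drops to a single bond. The small carbon ring stays closed in the drawing, and the acetyl group still stands on C1.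

At the saddle point the reacting atoms C1, N9, O4, C5 and C3 make a ring of five atoms, and the calculation has this saddle point as endo, with the acetyl carbonyl group s-trans to the reacting C1-N9 double bond. The geometries of the saddle point and of the minima on both sides all come from B3LYP-D3(BJ)/def2-SVP in the gas phase.

What do we want to know? How high is the barrier at the geometry's own level, and how does the number differ when other levels are put on these same structures? What does each of them say of the reaction energy?

A word on bookkeeping before any energy: unless something else is named, an energy here is an electronic energy at B3LYP-D3(BJ)/def2-SVP in the gas phase, and a barrier is counted from the separated molecules.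

For the climb to the saddle point we find a barrier in electronic energy above the separated molecules at B3LYP-D3(BJ)/def2-SVP in the gas phase that comes to 2.3 kcal/mol. Across the whole step we have a -49.4 kcal/mol reaction energy in electronic energy between the separate, relaxed molecules of the two sides at B3LYP-D3(BJ)/def2-SVP in the gas phase.

Now we go down the board by name, one line after another. We begin with a barrier in electronic energy above the separated molecules at M06-2X/6-31G(d)//B3LYP-D3(BJ)/def2-SVP in the gas phase that comes to 3.5 kcal/mol. As a shift, going from B3LYP-D3(BJ)/def2-SVP to M06-2X/6-31G(d)//B3LYP-D3(BJ)/def2-SVP, in electronic energy in the gas phase, raises the barrier, counted from the separated molecules, by 1.2 kcal/mol. For the whole step we note a -58.0 kcal/mol reaction energy in electronic energy between the separate, relaxed molecules of the two sides at M06-2X/6-31G(d)//B3LYP-D3(BJ)/def2-SVP in the gas phase.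

Then we write down a barrier in electronic energy above the separated molecules at PBE0-D3(BJ)/def2-TZVP//B3LYP-D3(BJ)/def2-SVP in the gas phase that comes to 4.4 kcal/mol. Here going from B3LYP-D3(BJ)/def2-SVP to PBE0-D3(BJ)/def2-TZVP//B3LYP-D3(BJ)/def2-SVP, in electronic energy in the gas phase, raises the barrier, counted from the separated molecules, by 2.1 kcal/mol. Its companion number is a -52.6 kcal/mol reaction energy in electronic energy between the separate, relaxed molecules of the two sides at PBE0-D3(BJ)/def2-TZVP//B3LYP-D3(BJ)/def2-SVP in the gas phase.

The closing line of the board holds a barrier in electronic energy above the separated molecules at ωB97X-D/def2-SVP//B3LYP-D3(BJ)/def2-SVP in the gas phase that comes to 4.5 kcal/mol. Beside it stands a -57.3 kcal/mol reaction energy in electronic energy between the separate, relaxed molecules of the two sides at ωB97X-D/def2-SVP//B3LYP-D3(BJ)/def2-SVP in the gas phase. As a shift again, going from B3LYP-D3(BJ)/def2-SVP to ωB97X-D/def2-SVP//B3LYP-D3(BJ)/def2-SVP, in electronic energy in the gas phase, raises the barrier, counted from the separated molecules, by 2.2 kcal/mol.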